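`C[C:8]#[N+:9][CH2-:3].N#CC[CH:1]=[CH2:4]>>C[C:8]1=[N:9][CH2:3][C@H:1](CC#N)[CH2:4]1`

`C[C:8]#[N+:9][CH2-:3].COC(=O)[CH:1]=[CH2:4]>>COC(=O)[C@@H:1]1[CH2:3][N:9]=[C:8](C)[CH2:4]1`

Taken from left to right as drawn, each of the two reactions is a 1,3-dipolar cycloaddition of a nitrile ylide to an alkene.

Both reactions have the same nitrile ylide on the left-hand side: C8 carries a methyl group and a triple bond to N9, and N9 is bonded to the methylene carbon C3, with the positive formal charge on N9 and the negative one on C3. The second molecule on the left of each member is a terminal alkene, in which C1 is doubly bonded to the methylene carbon C4. The right-hand side of each member is a single uncharged molecule with a five-membered ring that contains one nitrogen atom. Two bonds are new there, C8-C4 and C3-C1. C4-C1 drops to a single bond, the triple bond at N9 is a double bond in the ring, and the formal charges are gone. The one group that is changed stands on C1 on both sides, directly on an atom whose bonds change. In the cyanomethyl member, a methylene carbon is bonded to C1 and carries the cyano group. In the methoxycarbonyl member, the carbonyl carbon of the ester group is bonded to C1.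

Only the medium changes; the reaction energies stay electronic and at B3LYP-D3(BJ)/def2-SVP; the four numbers rest on the structures optimised in the gas phase; a difference of 1.0 kcal/mol or less is too close to call; above that, the lower reaction energy is the more negative or less positive one; one definition serves both members: right-hand side less left-hand side, taken between the separate, relaxed molecules of the two sides.

For the reaction energy in the gas phase the calculation returns -73.4 kcal/mol for the cyanomethyl member and -71.8 kcal/mol for the methoxycarbonyl member: a difference of 1.6 kcal/mol, and the cyanomethyl member lies lower.

The cyanomethyl member has a reaction energy of -73.6 kcal/mol in a conductor-like polarizable continuum model of acetonitrile, the methoxycarbonyl member one of -71.7 kcal/mol; the difference comes to 1.9 kcal/mol, and the lower value belongs to the cyanomethyl member.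

The methoxycarbonyl member's reaction energy less the cyanomethyl member's equals the energy of an exchange on paper, in which the methoxycarbonyl member's reaction runs forwards and the cyanomethyl member's backwards.

Between the gas phase and the conductor-like model of acetonitrile the shifts in reaction energy are -0.2 kcal/mol for the cyanomethyl member, +0.1 kcal/mol for the methoxycarbonyl member; the difference reads +1.6 kcal/mol in the gas phase and +1.9 kcal/mol in the conductor-like model of acetonitrile and so changes by 0.3 kcal/mol.

For this class the count runs over 328 pairs, which draw on 315 reactions: this change of medium shifts a reaction energy by 0.5 kcal/mol and the difference within a pair by 0.4 kcal/mol, median sizes; in eight pairs out of ten the difference changes by at most 0.7 kcal/mol; a lower member can be named in the gas phase in 225 pairs: in the conductor-like model of acetonitrile the same member is lower in 216, the other in none, and the call is too close in 9; this pair is one of the pairs counted for the class.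

If a further pair from the class is to be judged, the difference in the conductor-like model of acetonitrile can be put equal to the one in the gas phase, a rule that is off by 0.7 kcal/mol or less eight times out of ten; of the 225 ranked pairs the ranking survives in 216; a difference changes by 0.4 kcal/mol in the median, a reaction energy on its own shifts by 0.5 kcal/mol: more, though not twice as much; what is measured is the change of medium, not the error of the continuum model.

This pair's own difference changes by 0.3 kcal/mol between the two settings, within the rule's 0.7 kcal/mol; and the cyanomethyl member keeps the lower reaction energy from the gas phase to the conductor-like model of acetonitrile.

How often such an estimate holds was counted on some computed cases of the class; for further cases it may hold less often.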